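Let us look at the molecule as it is drawn, with nothing changed. The first structure is `CC(C)(CO)CC#N`, and with labels on the atoms that matter it reads `C[C:9](C)([CH2:4][OH:7])[CH2:1][C:5]#[N:8]`. At its centre you find a quaternary carbon, C9, which bears two methyl groups and two arms. One arm is a hydroxymethyl group: C4 bears two hydrogens, one of them named H4, and the oxygen O7, and O7 bears H7. The other arm is the methylene carbon C1, which is bonded to the cyano group, C5 triply bonded to N8. There is no ring anywhere in the drawing.

Labels run through the whole chain; which of several like atoms carries a label into the next step is our convention and no finding. From the first structure to the last, by the labels: C5-H4, N8-H7 and C4-C5 are there at the end and were not at the start; C4-H4, O7-H7, C9-C4 and C1-C5 were there at the start and are not at the end.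

What do you have to ask now? Which of these changes belongs to which step? What molecule stands between the two steps? How high does each saddle point lie? We take the steps one by one.

Here is the first step. In step 1 C5-H4 and N8-H7 form and C4-H4 and O7-H7 break. What does that give? It gives `[H]/N=C/CC(C)(C)C=O`, with labels `C[C:9](C)([CH:4]=[O:7])[CH2:1]/[CH:5]=[N:8]/[H]`. Read it against the reactant. C4 has kept one hydrogen and is drawn with a double bond to O7: the alcohol arm has become an aldehyde group. C5 bears the former H4, N8 bears the former H7, and where the cyano group had its triple bond you see a double bond: an imine. C9, its two methyl groups and the methylene carbon C1 are bonded as in the reactant. Which atoms take part at the saddle point? The reacting atoms form a ring of six atoms there: C4, H4, C5, N8, H7 and O7.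

What is given here are electronic energies, without zero-point or thermal corrections, at B3LYP-D3/TZVP in the gas phase, and a barrier counts from the side before its step, each molecule optimised on its own. A trained classifier tied each saddle point to its reaction in the RGD1 data set, which reports no path followed from any of them at a DFT level; the energies, at B3LYP-D3/TZVP, are the set's own; bond orders and charges are ours, at B3LYP-D3(BJ)/def2-SVP on its geometries. The data set lists step 1 in the opposite direction: there the side told here as the reactant is listed as the product, and the barrier told here is counted from the data set's own energies of the saddle point and of that side.

How high is the climb? For this double hydrogen transfer the calculation finds a barrier of 74.8 kcal/mol for step 1. The aldehyde imine comes with a reaction energy of 9.9 kcal/mol for step 1.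

Now the picture at the saddle point itself. The four bonds to hydrogen in the ring show 1.33 Å for C4-H4 and 1.46 Å for O7-H7 and 1.38 Å for C5-H4 and 1.16 Å for N8-H7 at the saddle point of step 1. A word on terms: by bond order is meant the Wiberg bond order in the IAO basis, by charge the IAO charge, at B3LYP-D3(BJ)/def2-SVP on the data set's geometries. How much bond is there in each of the four? The two breaking bonds appear as C4-H4 with a bond order of 0.48 at the saddle point of step 1 and O7-H7 with a bond order of 0.28. The two forming bonds appear as C5-H4 with a bond order of 0.41 and N8-H7 with a bond order of 0.60. And the two bonds between heavy atoms in the ring? They stand as C5-N8 with a bond order of 2.23 and C4-O7 with a bond order of 1.38.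

Now the second step, whose reactant is `[H]/[N:8]=[CH:5]/[CH2:1][C:9](C)(C)[CH:4]=[O:7]`. In step 2 C4-C5 forms and C9-C4 and C1-C5 break. Look at where these atoms sit in the reactant. C9 bears the aldehyde carbon C4 and the methylene carbon C1, and C1 bears the imine carbon C5. These four carbons are the reacting atoms, and at the saddle point they form a ring of four atoms. What comes out? Two molecules. One is `C=C(C)C`, with labels `C[C:9](C)=[CH2:1]`. Its partner is `[H]/N=C/C=O`, with labels `[H]/[N:8]=[CH:5]/[CH:4]=[O:7]`. In the alkene, C9 keeps its two methyl groups, and C9-C1 rises to a double bond. In the partner molecule C4 is bonded directly to C5, which makes the aldehyde group and the imine group neighbours; C5 bears the former H4 and N8 bears the former H7.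

How high is this one? The climb comes out as a barrier of 81.5 kcal/mol for step 2. The two products come with a reaction energy of 22.7 kcal/mol for step 2. For the back reaction you have a reverse barrier of 58.8 kcal/mol for step 2.

And the ring of four carbons? Its three changing distances are 1.80 Å for C4-C5 and 1.74 Å for C9-C4 and 2.11 Å for C1-C5 at the saddle point of step 2. In bond orders you find C4-C5 with a bond order of 0.57, C9-C4 with a bond order of 0.62 and C1-C5 with a bond order of 0.31. The bond that becomes the double bond of the alkene shows up as C9-C1 with a bond order of 1.17.

All three sides are drawn, and you can set the energies on one scale.

The numbers do not say that a molecule would take this road: the data set holds each step as an entry of its own, and the joining is ours: one entry's product is the next entry's reactant, and its energies in the two entries agree within 0.05 kcal/mol.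

Begin with the size of the climbs and with the level of the closing side. The largest barrier is step 2's, 81.5 kcal/mol; the largest rise, 91.4 kcal/mol, runs from the starting molecule to step 2's saddle point; both end at that saddle point: judged by electronic energy, no step of this chain is called the slowest. On the rise itself: from the starting molecule to the saddle point of step 2 this chain rises by 91.4 kcal/mol: the largest rise from any of its points to a later saddle point. As for the two product molecules, this chain ends 32.6 kcal/mol above the starting molecule.

The next group is about the top of this chain and about the molecule between the two steps. The saddle point of step 2, 91.4 kcal/mol above the starting molecule, is the highest point of this chain. Its height can be taken apart: the saddle point of step 2 lies 91.4 kcal/mol above the starting molecule: the product of step 1 lies 9.9 kcal/mol above the starting molecule, and step 2's barrier of 81.5 kcal/mol comes on top of that. And for the aldehyde imine in the middle, the way on from the product of step 1, 81.5 kcal/mol to get over step 2's saddle point, is higher than the way back, 64.9 kcal/mol to get over step 1's.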